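The bonds that have to be made and broken stand in `CCC[C:5]1=[C:4](C#N)[C@H:7]2O[C@@H:1]1[CH:2]=[CH:8]2>>CCC[C:5]#[C:4]C#N.o1[cH:7][cH:8][cH:2][cH:1]1`: C7-C4 and C1-C5 break, and none forms between atoms that are unbonded on the left. As drawn, from left to right, this step is a retro-Diels-Alder loss of an alkyne from a 7-oxanorbornadiene to a furan. The reactant `CCC[C:5]1=[C:4](C#N)[C@@H:7]2[CH:8]=[CH:2][C@H:1]1O2` has a bicyclic skeleton with C1 and C7 as its bridgeheads, each carrying one hydrogen. Three bridges link these two carbons: a single oxygen atom, the pair C2 and C8 joined by a double bond, and the pair C5 and C4 joined by a double bond. C1 is bonded to C2 and C5, and C7 to C8 and C4. C5 bears a propyl group, and C4 bears a cyano group. The product side holds two separate molecules. One is the open-chain alkyne `CCC[C:5]#[C:4]C#N`, in which C5 and C4 stand at the two ends of the triple bond, still carrying the propyl and the cyano group. The other is furan `[cH:2]1[cH:8][cH:7]o[cH:1]1`, a ring of five atoms: the oxygen, C1, C2, C8 and C7, with one hydrogen on each carbon. C5-C4 rises to a triple bond. C7-C8 and C2-C1 each rise to a double bond, and C8-C2 drops to a single bond. The energies are electronic, in the gas phase; a reaction energy is the difference between the separate, relaxed molecules of the two sides; one set of geometries, optimised at B3LYP-D3(BJ)/def2-SVP, serves both levels. The reaction energy of this step is 10.7 kcal/mol at M06-2X/def2-TZVP, 16.1 kcal/mol at ωB97M-V/def2-TZVP: the reaction energy shifts by +5.4 kcal/mol. For this class (242 counted steps), shifts run from +3.7 kcal/mol to +5.5 kcal/mol in eight cases of ten, with a median of +4.5 kcal/mol; this step is among those counted and lies inside that span. On a further step of the class, the reaction energy at ωB97M-V/def2-TZVP is estimated as the one at M06-2X/def2-TZVP plus 4.5 kcal/mol, allowing 1.0 kcal/mol (how far the span above reaches from its median); what the margin covers is the shift's spread among the counted steps, not the error of either level. For this step the rule yields 10.7 kcal/mol plus 4.5 kcal/mol, that is 15.2 kcal/mol; the value computed at ωB97M-V/def2-TZVP is 16.1 kcal/mol; the difference, 0.9 kcal/mol, is inside the margin.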